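Notes for later, one step only. Start at the reactant end of the path, with every bond still as drawn in the ketone: `C[C@@H:1]1[CH:3]=[C:5](CC#N)[CH2:9][C:4]1=[O:2]>>C/[CH:1]=[CH:3]/[C:5](CC#N)=[CH2:9].[C-:4]#[O+:2]`. As drawn, from left to right, this step is a cheletropic loss of carbon monoxide from a cyclic ketone to a diene.

Left side now. The ketone `C[C@@H:1]1[CH:3]=[C:5](CC#N)[CH2:9][C:4]1=[O:2]` has a ring of five atoms, and going round it gives C1, C3, C5, C9, C4, then back to C1. C4 is the carbonyl carbon, double-bonded to O2, and its two ring neighbours are C1 and C9. C3 and C5 share the one double bond in the ring. C1 links C4 to C3, and C9 links C4 to C5.

Right side. There are two products: the open-chain diene `[CH2:9]=[C:5](/[CH:3]=[CH:1]/C)CC#N` and carbon monoxide `[C-:4]#[O+:2]`. The four-carbon backbone of the diene runs C1, C3, C5, C9. Carbon monoxide holds C4 and O2, drawn with a triple bond, a formal minus charge on C4 and a formal plus charge on O2.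

Bond changes, as I read them. Two bonds break, C1-C4 and C9-C4, and with them the ring opens and C4 leaves, taking O2 along. The remaining changes are changes of order. C1-C3 rises to a double bond. C5-C9 rises to a double bond. C3-C5 drops to a single bond. C4-O2 is drawn double on the left and triple on the right.

What sits on these atoms. C1 carries a methyl group and one hydrogen, and it is the one stereocentre of the ketone as drawn. In the diene it is a doubly bonded carbon with the same methyl group and hydrogen, and the double bond C1-C3 is drawn trans. C9 is a ring methylene with two hydrogens, and it ends as the terminal methylene of the diene. So of the two carbons that part from C4, C1 carries a methyl group and C9 carries none. C3 bears one hydrogen. C5 bears a cyanomethyl group, a methylene with the cyano group on it, and this group stays on C5, an inner carbon of the diene. C4 bears O2 and its two ring neighbours, nothing else.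

At B3LYP-D3(BJ)/def2-SVP in the gas phase: electronic energies, counted from the minimum at the reactant end of the path; a bond's progress is the share made of its change in Wiberg bond order between the path's two ends. This step's barrier is 52.1 kcal/mol and its reaction energy +28.3 kcal/mol. The saddle point has C1-C4 at 2.14 Å (bond order 0.39) and C9-C4 at 2.11 Å (bond order 0.41). 58%: so far, on the mean, the two breaking bonds have come at the saddle point; over 333 steps of the class, computed alike, the median is 58%, and the middle eight tenths run from 56% to 60%: this step lies inside that span. Cut in two at their median reaction energy, +28.4 kcal/mol, these steps stand so: the less uphill half has its saddle points at a median of 57%, the other half at 58%: within a point of each other: in this class the two halves do not part; this step is of the less uphill half. Three classes, computed alike and ordered by their median reaction energies, each with that median and, behind it, the median of how far the bonds have come at its saddle points: a 1,3-dipolar cycloaddition of a nitrone to an alkyne, 223 steps: -43.3 kcal/mol, 31%; a 1,3-dipolar cycloaddition of a nitrone to an alkene, 415 steps: -20.9 kcal/mol, 39%; this step's class, 333 steps: +28.4 kcal/mol, 58%. Within 2 points of the median of this step's class: there lie eight of ten or more of its steps, and so much a next step of the class has to allow for.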